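Let us start with what the drawing shows. In `Fc1cccc(/[CH:2]=[CH:1]/[CH2:7][O:8][CH:5]=[CH2:6])c1` the ring that carries the fluorine sits on C2, and the fluorine stands meta to that attachment. C2 is double-bonded to C1, C1 carries the methylene C7, C7 hangs on O8, and O8 bears the vinyl group made of C5 and C6. In `Fc1cccc([C@H:2]([CH2:6][CH:5]=[O:8])[CH:1]=[CH2:7])c1` the aryl carbon C2 has become tetrahedral. C6-C2 forms and O8-C7 breaks. C5-O8 rises to a double bond, the aldehyde, and C7-C1 rises to a double bond, the terminal alkene. C6-C5 drops to a single bond, and C1-C2 drops to a single bond. At the saddle point the reacting atoms form a ring of six atoms in a chair.

What would one say from the structures alone? The forecaster reasoned that the aryl group would stabilise charge or radical character building at the bond-forming carbon. It therefore expected a barrier slightly below that of the unsubstituted parent ether. The fluorine was expected to change either quantity only slightly. For the reaction energy, the forecaster argued that the gain from making a carbonyl would be partly offset by the lost conjugation between aryl ring and alkene.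

Now we need a convention: unless something else is named, an energy here is an electronic energy at ωB97M-V/def2-TZVP on geometries from B3LYP-D3(BJ)/def2-SVP in the gas phase, and a barrier is counted from the reactant at its lowest located minimum. For the climb to the chair we get a barrier in electronic energy above the reactant at its lowest located minimum at ωB97M-V/def2-TZVP//B3LYP-D3(BJ)/def2-SVP in the gas phase that comes to 33.8 kcal/mol. On that height, the blind forecast of 26.0 kcal/mol for the barrier in electronic energy above the reactant at its lowest located minimum at ωB97M-V/def2-TZVP//B3LYP-D3(BJ)/def2-SVP in the gas phase came out 7.8 kcal/mol too low. The blind forecast of -14.0 kcal/mol for the reaction energy in electronic energy between the separate, relaxed molecules of the two sides at ωB97M-V/def2-TZVP//B3LYP-D3(BJ)/def2-SVP in the gas phase came out 0.2 kcal/mol too high, which counts as a hit.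

We walk on through the kinds of energy. With the vibrations' ground level included, going from electronic energy to electronic energy with zero-point energy at B3LYP-D3(BJ)/def2-SVP in the gas phase lowers the barrier, counted from the reactant at its lowest located minimum, by 1.5 kcal/mol. One step on, going from electronic energy to enthalpy at B3LYP-D3(BJ)/def2-SVP in the gas phase lowers the barrier, counted from the reactant at its lowest located minimum, by 1.9 kcal/mol. In the harmonic form the calculation yields a barrier in free energy (harmonic, 1 atm) above the reactant at its lowest located minimum at ωB97M-V/def2-TZVP//B3LYP-D3(BJ)/def2-SVP in the gas phase that comes to 33.7 kcal/mol. The free energy of activation is the difference in free energy between the saddle point and the reactant, and it is the quantity that enters a rate expression. Treating the low modes separately, we arrive at a barrier in free energy (low modes after Grimme, 1 atm) above the reactant at its lowest located minimum at ωB97M-V/def2-TZVP//B3LYP-D3(BJ)/def2-SVP in the gas phase that comes to 33.1 kcal/mol. With the other standard state, the same saddle point has a barrier in free energy (low modes after Grimme, 1 M) above the reactant at its lowest located minimum at ωB97M-V/def2-TZVP//B3LYP-D3(BJ)/def2-SVP in the gas phase that comes to 33.1 kcal/mol.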